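Bonds to be made and broken in `CC[N:8]=[N+:3]=[N-:5].C[C:1](C(=O)C(F)(F)F)=[CH2:4]>>CC[N:8]1[N:3]=[N:5][C@:1](C)(C(=O)C(F)(F)F)[CH2:4]1`: N8-C4 forms between the ethyl-bearing nitrogen of the azide and the methylene end of the alkene, N5-C1 forms between the terminal nitrogen of the azide and the substituted alkene carbon, C4-C1 drops to a single bond, and N8-N3 drops to a single bond. No bond breaks as drawn.

The azide is ethyl azide: a chain of three nitrogens, with the ethyl group on N8, the formal positive charge on the central N3 and the formal negative charge on the terminal N5. The alkene has a methylene end, C4, carrying two hydrogens and no other group. Its other carbon, C1, carries a methyl group and a carbonyl group, and the carbonyl carbon in turn carries a trifluoromethyl group.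

What is new in the product is a five-membered ring of three nitrogens and two carbons, with a double bond drawn between its two neighbouring nitrogens that bear no ethyl group. C1 is now a saturated stereocentre, and C4 is a ring methylene bonded to N8.

35 reactions that we have computed ourselves make up a card (a summary in numbers, counted over reactions of one class) of this reaction's class: each is, as drawn, a 1,3-dipolar cycloaddition of an azide to an alkene; all of them pair an azide with 1,1-dicyanoethene or a 1,1-disubstituted alkene; the card takes, of each reaction, the path that bonds the substituted carbon of the alkene to the terminal nitrogen of the azide. The level is ωB97M-V/def2-TZVP//B3LYP-D3(BJ)/def2-SVP in the gas phase, the energies are electronic, and a barrier counts from the separated molecules. The card's median barrier is 17.1 kcal/mol, and eight of ten of its barriers lie between 15.1 kcal/mol and 22.0 kcal/mol. The card's test on itself: each member is left out in turn and given the median of the others; the mean absolute error is 2.6 kcal/mol, and 51% of the estimates lie within two kcal/mol. The other members' median gives this reaction 17.1 kcal/mol. Computed for this reaction itself, the barrier is 14.4 kcal/mol. This reaction's barrier falls under the lower end of the span of eight of ten of the card's barriers. The estimate came out 2.7 kcal/mol too high, a miss about as large as the card's mean error of 2.6 kcal/mol. At the saddle point, for N8-C4 eight of ten of the card's reactions have 1.92 Å to 2.16 Å, the card estimates 2.04 Å, and the calculation gives 2.00 Å; for N5-C1 eight of ten of the card's reactions have 2.17 Å to 2.38 Å, the card estimates 2.25 Å, and the calculation gives 2.33 Å. N5-C1 is the longer of the two forming bonds in the card's estimate and in the calculation alike.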